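In `CC[C:1](/[CH:2]=[N:5]/c1cccc(OC)c1)=[N+:6]=[N-:4]>>CC[c:1]1[cH:2][n:5](-c2cccc(OC)c2)[n:4][n:6]1`, an ethyl group sits on C1, the carbon that carries the diazo nitrogens N6 and N4, and C1 is bonded to the imine carbon C2, which bears one hydrogen. The imine nitrogen N5 carries a phenyl ring with a methoxy group meta to the nitrogen. N6 stands between C1 and the terminal nitrogen N4, with a formal plus charge on N6 and a formal minus charge on N4. The step drawn here, read from left to right, is a ring closure of an alpha-diazoimine to a 1,2,3-triazole. The new bond is N5-N4; it closes a ring of five atoms, C1, C2, N5, N4 and N6, with the ethyl group on C1 and the aryl group on N5.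

The saddle point of this step and the minima on both sides were optimised at B3LYP-D3(BJ)/def2-SVP, and every other level here is a single point on those geometries. How high is the barrier to closing N5-N4? How far does that number differ from level to level, and what reaction energy does each level give? Unless something else is named, barriers are counted from the minimum at the reactant end of the path and given in electronic energy, in the gas phase, at B3LYP-D3(BJ)/def2-SVP.

Take the shifts one level at a time. One single point keeps the functional of the geometry's own level and changes the basis set. From B3LYP-D3(BJ)/def2-SVP to B3LYP-D3(BJ)/def2-TZVP//B3LYP-D3(BJ)/def2-SVP the barrier, counted from the minimum at the reactant end of the path, rises by 1.4 kcal/mol; both barriers are in electronic energy in the gas phase. Two single points use a second functional, with two basis sets. From B3LYP-D3(BJ)/def2-SVP to M06-2X/6-311+G(d,p)//B3LYP-D3(BJ)/def2-SVP the barrier, counted from the minimum at the reactant end of the path, rises by 4.0 kcal/mol; both barriers are in electronic energy in the gas phase. From B3LYP-D3(BJ)/def2-SVP to M06-2X/6-31G(d)//B3LYP-D3(BJ)/def2-SVP the barrier, counted from the minimum at the reactant end of the path, rises by 3.0 kcal/mol; both barriers are in electronic energy in the gas phase. A third functional supplies the remaining single point. From B3LYP-D3(BJ)/def2-SVP to ωB97X-D/6-311+G(d,p)//B3LYP-D3(BJ)/def2-SVP the barrier, counted from the minimum at the reactant end of the path, rises by 2.4 kcal/mol; both barriers are in electronic energy in the gas phase.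

Now the barriers themselves, in the same order of levels. The starting point is a barrier of 6.9 kcal/mol in electronic energy above the minimum at the reactant end of the path at B3LYP-D3(BJ)/def2-SVP in the gas phase. The changed basis set brings a barrier of 8.3 kcal/mol in electronic energy above the minimum at the reactant end of the path at B3LYP-D3(BJ)/def2-TZVP//B3LYP-D3(BJ)/def2-SVP in the gas phase. Of the two single points with the second functional, one has a barrier of 10.9 kcal/mol in electronic energy above the minimum at the reactant end of the path at M06-2X/6-311+G(d,p)//B3LYP-D3(BJ)/def2-SVP in the gas phase, and the other has a barrier of 9.9 kcal/mol in electronic energy above the minimum at the reactant end of the path at M06-2X/6-31G(d)//B3LYP-D3(BJ)/def2-SVP in the gas phase. The third functional comes to a barrier of 9.3 kcal/mol in electronic energy above the minimum at the reactant end of the path at ωB97X-D/6-311+G(d,p)//B3LYP-D3(BJ)/def2-SVP in the gas phase.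

The reaction energies run through the same levels. The step from `CCC(/C=N/c1cccc(OC)c1)=[N+]=[N-]` to `CCc1cn(-c2cccc(OC)c2)nn1` comes with a -21.1 kcal/mol reaction energy in electronic energy between the minima at the two ends of the path at B3LYP-D3(BJ)/def2-SVP in the gas phase. Next stands a -18.5 kcal/mol reaction energy in electronic energy between the minima at the two ends of the path at B3LYP-D3(BJ)/def2-TZVP//B3LYP-D3(BJ)/def2-SVP in the gas phase. The two single points with the second functional carry a -23.5 kcal/mol reaction energy in electronic energy between the minima at the two ends of the path at M06-2X/6-311+G(d,p)//B3LYP-D3(BJ)/def2-SVP in the gas phase and a -26.1 kcal/mol reaction energy in electronic energy between the minima at the two ends of the path at M06-2X/6-31G(d)//B3LYP-D3(BJ)/def2-SVP in the gas phase. The third functional closes the series with a -24.6 kcal/mol reaction energy in electronic energy between the minima at the two ends of the path at ωB97X-D/6-311+G(d,p)//B3LYP-D3(BJ)/def2-SVP in the gas phase.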